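I read the drawing. `CCCN(c1ccncc1)n1cccc1/[CH:8]=[N:11]/c1ccc(F)cc1.O=[C:9]([C@@H]1CCC[N:5]1[C:6]1=[CH:10]CCCC1)[OH:4]>>CCCN(c1ccncc1)n1cccc1[C@H:8]([NH:11]c1ccc(F)cc1)[C@@H:10]1CCCC/[C:6]1=[N+:5]1/CCC[C@H]1[C:9](=O)[O-:4]`

C8 is the imine carbon. It carries one hydrogen and a pyrrole ring, bonded through the ring carbon next to the pyrrole nitrogen. That pyrrole nitrogen bears an amino nitrogen with a propyl group and a pyridine ring. N11 is the imine nitrogen, and it carries a fluorophenyl ring. The other partner is the cyclohexanone proline enamine. C10 is its ring CH, double-bonded to C6. C6 bears N5, the nitrogen of the proline ring. On the ring carbon next to N5 sits the carboxylic acid, with C9 as its carbon and H4 on O4.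

The change drawn is an addition of a proline enamine to an imine.

I list the changes. Two bonds form and one breaks: C8-C10 forms, N11-H4 forms, H4-O4 breaks. C6-C10 falls to a single bond. N5-C6 rises to a double bond. C8-N11 falls to a single bond. In the product N5 bears a formal positive charge and O4 a formal negative one.

What should that cost? The forecaster reasoned that the pyrrole ring would donate into the imine and leave C8 a weak electrophile. That should raise the barrier. The forecaster expected a fairly advanced C8-C10 bond that would be clearly partial. It reasoned that the basic imine nitrogen would pull on H4 as the carbon-carbon bond built up. H4-O4 should then be stretched beyond a normal hydroxyl length.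

Now the geometry. In the reactant I have an H4-O4 length of 0.99 Å at the start of the path. The saddle point has lengths of 2.22 Å for C8-C10 and 1.05 Å for N11-H4 and 1.62 Å for H4-O4 at the saddle. On the carbon-carbon contact, the guess of 2.05 Å for C8-C10 lay 0.17 Å too short. The forecast of 1.20 Å for H4-O4 lay 0.42 Å too short.

Next, how far has each bond changed? Wiberg bond orders come from GFN2-xTB. For the three drawn bonds I read a C8-C10 bond order of 0.31 at the saddle, an N11-H4 bond order of 0.80 and an H4-O4 bond order of 0.10. Around the enamine nitrogen I read a C6-C10 bond order of 1.38 and an N5-C6 bond order of 1.36. The imine and the acid group show a C8-N11 bond order of 1.34 and an O4-C9 bond order of 1.42. In the product I find C8-C10 at 1.58 Å at the path's product end and an N11-H4 distance of 1.02 Å in the path's last minimum.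

Now the energy. Counting starts at the complex of the two partners, in gas-phase free energy (1 atm, 298 K, low modes after Grimme), if nothing else is said. Both geometries and energies were obtained with OrbMol v2 (a neural network potential). For this step I get a 20.2 kcal/mol barrier. The blind forecast of 15.0 kcal/mol for the barrier came out 5.2 kcal/mol too low. The step closes with a 7.9 kcal/mol reaction energy, from start to end of the path. The path was traced from one starting conformer. The potential stands in for ωB97M-V/def2-TZVPD. To match DFT on steps of this kind, the energy of the saddle point was lowered by three tenths of a kcal/mol.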